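A: The forecaster had the two drawn structures, the list of bonds that change, the level of theory and the medium. It saw no length, no bond order and no energy of the calculation.

B: What do the drawings show?

A: The reactant is `C[C:6](=O)[NH:5][C:4](O)=[C:8](C)C` and the product is `[H]/[N:5]=[C:4](\O)[C:8](C)(C)[C:6](C)=O`. The acetyl carbon C6 is bonded to N5 in the reactant and to C8 in the product. So C6-C8 forms and N5-C6 breaks. N5-C4 rises to a double bond, and C4-C8 drops to a single bond. The reacting atoms N5, C6, C8 and C4 make a ring of four atoms at the transition state.

B: How did the forecaster get from that ring to a barrier?

A: The forecaster reasoned that a four-centre acyl shift should be costly. It thought that the conjugation of the nitrogen lone pair with the acetyl carbonyl would have to be given up. It expected the carbonyl carbon to be distorted toward a tetrahedral shape while its bond to nitrogen stretched. The forecaster held that the small ring would add a cost in bond angles. It thought the two methyl groups on C8 would help that carbon as a nucleophile, but it expected them to get in the way of the acetyl group too. The hydroxyl group on C4 was thought to help by donating electron density, yet the forecaster judged that this could not remove the cost of the ring.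

B: And the geometry?

A: The forecaster argued that the breaking and the forming bond both go to the same carbon and should be of like strength. From this it expected a nearly symmetric saddle point, which it guessed to be central. It expected the forming bond to be the longer of the two, and it expected the breaking bond to be clearly stretched.

B: Then the calculation, lengths before energies.

A: The saddle point shows 1.99 Å for C6-C8 and 1.62 Å for N5-C6 at the transition state. For what comes next, charges are IAO charges and bond orders are Wiberg bond orders in the IAO basis, at B3LYP-D3(BJ)/def2-SVP on the data set's geometries. The calculation gives a bond order of 0.48 for C6-C8 at the transition state and a bond order of 0.70 for N5-C6. On how far each has come: C6-C8 has made 51% of its change in bond order, and N5-C6 has made 38% of its change in bond order.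

B: And both bonds in one figure?

A: On average the two forming and breaking bonds stand at 45% of their change in bond order.

B: Now the energies. By what convention?

A: For everything that follows, the level is B3LYP-D3/TZVP in the gas phase and the energies are given in electronic energy, unless something else is named; a barrier is counted from the reactant as the data set optimised it on its own. The energies are the RGD1 data set's own, at B3LYP-D3/TZVP; the set assigned the saddle point to this reaction with a trained classifier and reports no path followed from it at a DFT level; bond orders and charges are ours, at B3LYP-D3(BJ)/def2-SVP on the data set's geometries. The calculation gives a barrier of 52.3 kcal/mol in electronic energy at B3LYP-D3/TZVP in the gas phase (above the reactant as the data set optimised it on its own).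

B: What about the two sides against each other?

A: The calculation gives a reaction energy of 6.5 kcal/mol in electronic energy at B3LYP-D3/TZVP in the gas phase (between the molecules of the two sides, each as the data set optimised it on its own). For the back reaction it gives a 45.9 kcal/mol reverse barrier in electronic energy at B3LYP-D3/TZVP in the gas phase (above the product as the data set optimised it on its own).

B: Go through the guesses one at a time. The height?

A: On the height: the blind forecast of 39.0 kcal/mol for the barrier in electronic energy at B3LYP-D3/TZVP in the gas phase (above the reactant as the data set optimised it on its own) came out 13.3 kcal/mol too low.

B: The forming bond?

A: The blind forecast of 2.12 Å for C6-C8 at the transition state came out 0.13 Å too long, which counts as a hit.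

B: The breaking bond?

A: The forecast of 1.88 Å for N5-C6 came out 0.26 Å too long.

B: And the look of the saddle point?

A: The blind forecast that the transition state would be central holds: the saddle point is central.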